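A: Start with the bonds. In `C[C:7](OO)([C:8](=O)O)[CH2:2][NH2:5]` the C8-N5 bond forms, while C7-C8 breaks and C2-N5 breaks. C7-C2 rises to a double bond.

B: What leaves, then?

A: The carboxyl carbon C8 and the amine nitrogen N5 end up in one fragment, `O=[C:8](O)[NH2:5]`. What remains of the chain is `C[C:7](OO)=[CH2:2]`, with the methyl and the hydroperoxy group still on C7.

B: In the reactant N5 is bonded to C2, C2 to C7, and C7 to C8. How do the reacting atoms stand at the saddle point?

A: There N5, C2, C7 and C8 form a ring of four atoms.

B: Before any energy I want the convention.

A: For everything below, the level is B3LYP-D3(BJ)/def2-SVP in the gas phase and the energies are given in electronic energy, unless something else is named; a barrier is counted from the minimum at the reactant end of the path.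

B: The saddle point and the minima on both sides were optimised at that level alone?

A: Yes. Every other level is a single point on those structures.

B: Then my questions. How high is the barrier at the geometry's own level? What does each of the other levels make of it? And what is the reaction energy from one level to the next?

A: Barriers to begin with: keeping the structures of the saddle point and of the minima on both sides as B3LYP-D3(BJ)/def2-SVP gave them, the barrier in electronic energy above the minimum at the reactant end of the path in the gas phase is 65.2 kcal/mol at B3LYP-D3(BJ)/def2-SVP, 65.8 kcal/mol at B3LYP/def2-SVP, 69.7 kcal/mol at M06-2X/def2-TZVP and 69.2 kcal/mol at ωB97M-V/def2-TZVP.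

B: Now the two ends of the path.

A: For the geometry's own level the calculation finds a reaction energy in electronic energy between the minima at the two ends of the path at B3LYP-D3(BJ)/def2-SVP in the gas phase that comes to -4.0 kcal/mol. Leaving out the dispersion term yields a reaction energy in electronic energy between the minima at the two ends of the path at B3LYP/def2-SVP//B3LYP-D3(BJ)/def2-SVP in the gas phase that comes to -7.3 kcal/mol.

B: And the two levels with the other basis set?

A: One of them has a reaction energy in electronic energy between the minima at the two ends of the path at M06-2X/def2-TZVP//B3LYP-D3(BJ)/def2-SVP in the gas phase that comes to -1.5 kcal/mol. The other comes out with a reaction energy in electronic energy between the minima at the two ends of the path at ωB97M-V/def2-TZVP//B3LYP-D3(BJ)/def2-SVP in the gas phase that comes to -1.0 kcal/mol.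

B: Give me the shifts of the barrier against the geometry's own level, in the same order.

A: Set against B3LYP-D3(BJ)/def2-SVP, B3LYP/def2-SVP//B3LYP-D3(BJ)/def2-SVP moves the barrier, counted from the minimum at the reactant end of the path, by 0.5 kcal/mol, which counts as about the same, both in electronic energy in the gas phase.

B: Next.

A: Set against B3LYP-D3(BJ)/def2-SVP, M06-2X/def2-TZVP//B3LYP-D3(BJ)/def2-SVP raises the barrier, counted from the minimum at the reactant end of the path, by 4.5 kcal/mol, both in electronic energy in the gas phase.

B: And the remaining one?

A: Set against B3LYP-D3(BJ)/def2-SVP, ωB97M-V/def2-TZVP//B3LYP-D3(BJ)/def2-SVP raises the barrier, counted from the minimum at the reactant end of the path, by 4.0 kcal/mol, both in electronic energy in the gas phase.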